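How high is the barrier of this step, and how far is it corrected?

Begin with the ring of six reacting atoms at the saddle point, where the bonds change; the reaction as drawn is `[H]/[N:7]=[CH:1]/C=C.C=[CH:2][CH2:3][NH2:4]>>[NH:4]=[CH2:3].C=C[CH:1]([NH2:7])[CH:2]=C`.

The class of this step gathers steps that start from two molecules, drawn from a public data set and recomputed at one level, in each of which, as here, a carbon-carbon bond forms, a hydrogen-nitrogen bond forms, a carbon-carbon bond breaks, a hydrogen-nitrogen bond breaks, a carbon-nitrogen single bond becomes a double bond and a carbon-nitrogen double bond becomes a single bond.

For the class it counts which bonds change and which of them share an atom, nothing else in the molecules; no member has more than 10 non-hydrogen atoms.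

The first molecule is an imine. Its C1 carries one hydrogen and a vinyl group and is double-bonded to N7, which carries one hydrogen. The second molecule is allylamine. Its C2 is the inner carbon of a vinyl group and is bonded to the methylene carbon C3, and C3 bears the amino nitrogen N4, which carries H4 and one further hydrogen.

On the carbon side, C3-C2 breaks and C2-C1 forms, joining the vinyl group of the amine to the imine carbon. On the nitrogen side, N4-H4 breaks and H4-N7 forms. C3-N4 rises to a double bond, and C1-N7 drops to a single bond.

One product is methanimine, made of C3 with its two hydrogens and N4 with its one remaining hydrogen. The other is an amine in which C1 now bears two vinyl groups, one hydrogen and N7, and N7 bears two hydrogens.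

The two barriers are taken from the separated molecules; one level serves throughout, B3LYP-D3(BJ)/def2-SVP in the gas phase, for geometries and harmonic frequencies too; in this class two molecules meet at the saddle point.

The energy that vibrations keep at absolute zero, the zero-point energy, differs between starting point and saddle point: that difference is added to the electronic barrier.

This step's barrier: 55.5 kcal/mol in electronic energy, 53.9 kcal/mol with zero-point energy; the correction is -1.6 kcal/mol.

Over 91 counted steps of the class: a median correction of -1.6 kcal/mol, -3.0 kcal/mol to -0.1 kcal/mol for four in five; this step's correction lies inside that range.

To estimate a further step of this class, take 1.6 kcal/mol off its electronic barrier and expect to be within 1.5 kcal/mol, as for at least four in five counted steps.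

Here: 53.9 kcal/mol with the median correction, 53.9 kcal/mol by the calculation: 0.0 kcal/mol apart, inside the margin. B3LYP-D3(BJ)/def2-SVP puts this step's electronic barrier too low: on the same geometries ωB97M-V/def2-TZVP gives 67.1 kcal/mol.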